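The forecaster could see the structures, the bonds that change, the level, the medium and what was asked. It could see no number of the calculation.

The step as drawn is `CCc1ccc(-[c:5]2[n:4][s:9][c:1](=O)[o:6]2)o1>>CCc1ccc([C:5]#[N+:4][S-:9])o1.O=[C:1]=[O:6]`.

The step drawn here, read from left to right, is a loss of carbon dioxide from a 1,3,4-oxathiazol-2-one to a nitrile sulfide.

What do the structures show? The five-membered ring runs from C5 to N4, from N4 to S9, from S9 to C1, from C1 to O6 and from O6 back to C5. C1 also bears a carbonyl oxygen, and C5 bears the furan ring with its ethyl group. Two bonds break, C5-O6 and S9-C1, and no new bond forms between separate atoms. C1 and O6 leave with the carbonyl oxygen as carbon dioxide. C5, N4 and S9 stay on the furan ring as a chain of three atoms.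

What barrier should such a step have? The forecaster reasoned that the ring would lose its delocalisation on opening. It expected the nitrile sulfide to be an energetic species. It thought both would add to the barrier. The forecaster reasoned that the furyl group on C5 would help as a donor, and it expected the ethyl group to add a little more donation. The forecaster concluded with one figure for the barrier.

What should the two breaking bonds look like at the top? The forecaster reasoned that S9-C1 would be the longer and weaker bond at the start, and that sulfur would be the more polarisable atom. It expected that bond to stretch further in absolute terms. It expected C5-O6 to stretch by a smaller absolute amount, and that the fraction would be comparable. The forecaster expected S9-C1 to be the longer of the two at the transition state. It expected a central transition state, roughly midway along the path.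

How much energy does the step take? Energies are given in electronic energy at ωB97X-D/def2-SVP//B3LYP-D3(BJ)/def2-SVP in the gas phase, unless something else is named, and a barrier is counted from the minimum at the reactant end of the path. For the step from end to end, the calculation arrives at a 13.5 kcal/mol reaction energy in electronic energy between the minima at the two ends of the path at ωB97X-D/def2-SVP//B3LYP-D3(BJ)/def2-SVP in the gas phase. For the climb to the saddle point, it has a barrier of 41.6 kcal/mol in electronic energy above the minimum at the reactant end of the path at ωB97X-D/def2-SVP//B3LYP-D3(BJ)/def2-SVP in the gas phase. The blind forecast of 33.0 kcal/mol for the barrier in electronic energy above the minimum at the reactant end of the path at ωB97X-D/def2-SVP//B3LYP-D3(BJ)/def2-SVP in the gas phase lies 8.6 kcal/mol under the calculated value.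

How far has the carbon-oxygen bond opened at the top? The optimised structures have C5-O6 measuring 1.37 Å at the reactant end of the path and C5-O6 measuring 2.04 Å at the transition state. The forecast of 1.95 Å for C5-O6 is 0.09 Å shorter than the calculated value and counts as a hit.

The sulfur-carbon bond is the next question. Here the geometries show S9-C1 measuring 1.79 Å at the reactant end of the path and S9-C1 measuring 2.19 Å at the transition state. The forecast of 2.35 Å for S9-C1 is 0.16 Å longer than the calculated value. The guess that S9-C1 would stretch further does not hold: C5-O6 stretches further in absolute terms, and by a larger rather than a comparable fraction of its length.

What motion carries the molecule over the top? The saddle point has a single imaginary frequency of 431i cm-1. C5-O6 makes up 61% of the stretching of the two breaking bonds in the imaginary mode, and S9-C1 makes up 39% of the stretching of the two breaking bonds in the imaginary mode.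

How much bonding is left in the ring at that point? By bond order is meant the Wiberg bond order in the IAO basis, by charge the IAO charge, at B3LYP-D3(BJ)/def2-SVP. The two breaking bonds appear as C5-O6 with a bond order of 0.28 at the transition state and S9-C1 with a bond order of 0.53. Two further bonds of the ring appear as C5-N4 with a bond order of 2.20 and C1-O6 with a bond order of 1.54.

What happens to the charge on sulfur and on the two atoms of the departing carbon dioxide? For sulfur, the calculation has a charge of 0.35 e on S9 at the reactant end of the path and a charge of 0.11 e on S9 at the transition state. The ring oxygen shows a charge of -0.30 e on O6 at the reactant end of the path and a charge of -0.43 e on O6 at the transition state. The carbon of that fragment shows a charge of 0.37 e on C1 at the reactant end of the path and a charge of 0.51 e on C1 at the transition state.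

Where on the path does the saddle point stand? C5-O6 has covered 73% of the way to its product bond order, and S9-C1 has covered 49% of the way to its product bond order. On average the two breaking bonds stand at 61% of their change in bond order. At the transition state, S9-C1 is less advanced than C5-O6. Along the path C5-O6 changes before S9-C1, and along the path the bonds change in one stage. The blind forecast that the transition state would be central does not hold: this is a late transition state.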